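`CN(C)C(=O)c1cccc(-[n:9]2[n:6][n:3][c:1](C)[n:7]2)c1`

A methyl group sits on C1, and N9 carries a benzene ring with a dimethylamide group meta to N9. N7 stands between C1 and N9, bonded to both. N3 and N6 carry no substituent. The ring in `Cc1nnn(-c2cccc(C(=O)N(C)C)c2)n1` has five atoms.

The whole change as drawn is `CN(C)C(=O)c1cccc(-[n:9]2[n:6][n:3][c:1](C)[n:7]2)c1>>CN(C)C(=O)c1cccc([N-:9][N+:7]#[C:1]C)c1.[N:3]#[N:6]`. The step drawn here, read from left to right, is a loss of dinitrogen from a 2,5-disubstituted tetrazole to a nitrile imine. The bonds C1-N3 and N9-N6 break, and N3 and N6 leave as `N#N`. C1, N7 and N9 remain in `C[C:1]#[N+:7][N-:9]c1cccc(C(=O)N(C)C)c1`, where C1-N7 is drawn as a triple bond.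

What should such a step cost? The forecaster reasoned that opening the ring would cost its delocalization energy. It also expected a price for stretching two bonds at once. The forecaster expected the triple bond growing in the departing dinitrogen to give little help until late on the path. The forecaster judged that the substituents would modulate all this only mildly. And where should the step end? The forecaster reasoned that dinitrogen would be extremely stable but that the nitrile imine would be a high-energy species without the stabilization of the ring. It expected the balance in pure electronic energy to be uphill.

How high is the barrier, then? Unless something else is named, an energy here is an electronic energy at ωB97M-V/def2-TZVP on geometries from B3LYP-D3(BJ)/def2-SVP in the gas phase, and a barrier is counted from the reactant at its lowest located minimum. The calculation finds a barrier in electronic energy above the reactant at its lowest located minimum at ωB97M-V/def2-TZVP//B3LYP-D3(BJ)/def2-SVP in the gas phase that comes to 46.3 kcal/mol. The blind forecast of 40.0 kcal/mol for the barrier in electronic energy above the reactant at its lowest located minimum at ωB97M-V/def2-TZVP//B3LYP-D3(BJ)/def2-SVP in the gas phase lies 6.3 kcal/mol under the calculated value.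

Does the starting point of the count matter? The path has a minimum of its own at the reactant end, and counting from there yields a barrier in electronic energy above the minimum at the reactant end of the path at ωB97M-V/def2-TZVP//B3LYP-D3(BJ)/def2-SVP in the gas phase that comes to 46.0 kcal/mol.

What do other levels say about the same structures? With the saddle point and the minima on both sides kept as optimised at B3LYP-D3(BJ)/def2-SVP, the barrier in electronic energy above the reactant at its lowest located minimum in the gas phase comes to 38.9 kcal/mol at B3LYP-D3(BJ)/def2-SVP, 44.9 kcal/mol at M06-2X/def2-TZVP, 47.2 kcal/mol at PBE0-D3(BJ)/def2-SVP, 49.4 kcal/mol at ωB97X-D/def2-SVP and 46.3 kcal/mol at ωB97M-V/def2-TZVP. One level at a time, going from B3LYP-D3(BJ)/def2-SVP to M06-2X/def2-TZVP//B3LYP-D3(BJ)/def2-SVP, in electronic energy in the gas phase, raises the barrier, counted from the reactant at its lowest located minimum, by 6.0 kcal/mol. Then going from B3LYP-D3(BJ)/def2-SVP to PBE0-D3(BJ)/def2-SVP//B3LYP-D3(BJ)/def2-SVP, in electronic energy in the gas phase, raises the barrier, counted from the reactant at its lowest located minimum, by 8.3 kcal/mol. Finally, going from B3LYP-D3(BJ)/def2-SVP to ωB97X-D/def2-SVP//B3LYP-D3(BJ)/def2-SVP, in electronic energy in the gas phase, raises the barrier, counted from the reactant at its lowest located minimum, by 10.5 kcal/mol.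

Does a surrounding medium move the barrier? In one treatment of acetonitrile, going from the gas phase to a conductor-like polarizable continuum model of acetonitrile at B3LYP-D3(BJ)/def2-SVP, in electronic energy, moves the barrier, counted from the reactant at its lowest located minimum, by 0.7 kcal/mol, which counts as about the same, and in the other, going from the gas phase to the SMD (solvation model based on density) continuum model of acetonitrile at B3LYP-D3(BJ)/def2-SVP, in electronic energy, raises the barrier, counted from the reactant at its lowest located minimum, by 1.5 kcal/mol. Toluene comes next: going from the gas phase to a conductor-like polarizable continuum model of toluene at B3LYP-D3(BJ)/def2-SVP, in electronic energy, moves the barrier, counted from the reactant at its lowest located minimum, by 0.5 kcal/mol, which counts as about the same, and going from the gas phase to the SMD (solvation model based on density) continuum model of toluene at B3LYP-D3(BJ)/def2-SVP, in electronic energy, raises the barrier, counted from the reactant at its lowest located minimum, by 1.3 kcal/mol.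

Where does the step lead? The step ends with a reaction energy of 18.4 kcal/mol in electronic energy between the minima at the two ends of the path at ωB97M-V/def2-TZVP//B3LYP-D3(BJ)/def2-SVP in the gas phase. The geometry's own level has a reaction energy of 16.4 kcal/mol in electronic energy between the minima at the two ends of the path at B3LYP-D3(BJ)/def2-SVP in the gas phase. The calculation also yields a reaction energy of 22.2 kcal/mol in electronic energy between the separate, relaxed molecules of the two sides at ωB97M-V/def2-TZVP//B3LYP-D3(BJ)/def2-SVP in the gas phase. The blind forecast of 17.0 kcal/mol for the reaction energy in electronic energy between the separate, relaxed molecules of the two sides at ωB97M-V/def2-TZVP//B3LYP-D3(BJ)/def2-SVP in the gas phase lies 5.2 kcal/mol under the calculated value.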